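`[CH2:10]=[CH2:3].C[C:1](=[O:8])[O:2][OH:6]`

Question: what does a cyano group on C3 of the alkene do to the barrier and to the transition state of oxygen transfer from peracetic acid?

Both reactions use one and the same peracid, `C[C:1](=[O:8])[O:2][OH:6]`, and both make the same changes. O6 is handed to the alkene, where C10-O6 and C3-O6 form and close a three-membered ring. O6-O2 breaks, O6-H6 breaks, and H6-O8 forms, which leaves acetic acid, `CC(=O)O`. The hydrogen member starts from `[CH2:10]=[CH2:3]`, the cyano member from `N#C[CH:3]=[CH2:10]`. The varied group stands on C3, an atom that itself receives a new bond to O6, while C10 stays a methylene end in both.

How high is each barrier? Do the two ends of the alkene still bind O6 alike? Where does the step end?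

For what comes next, energies are given in electronic energy at ωB97M-V/def2-TZVP//B3LYP-D3(BJ)/def2-SVP in the gas phase, unless something else is named, and a barrier is counted from the separated molecules. According to the calculation, going from the hydrogen member to the cyano member raises the barrier in electronic energy above the separated molecules at ωB97M-V/def2-TZVP//B3LYP-D3(BJ)/def2-SVP in the gas phase by 4.5 kcal/mol, from 26.4 kcal/mol to 30.9 kcal/mol.

Now the transition states, with the note that the bond orders are of Wiberg's kind, in the IAO basis, at B3LYP-D3(BJ)/def2-SVP. The group stands on C3. The bond to ask about at once is C3-O6: in the optimised structures, C3-O6 at the transition state of the hydrogen member, 2.04 Å, is shorter than that bond at the transition state of the cyano member, 2.26 Å. At the other carbon, C10-O6 at the transition state of the cyano member, 1.81 Å, is shorter than that bond at the transition state of the hydrogen member, 2.02 Å. Within the hydrogen member, C10-O6 and C3-O6 are about equally far along at the transition state of the hydrogen member. Within the cyano member, C10-O6 is further along than C3-O6 at the transition state of the cyano member.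

Next comes the peroxide bond that releases O6: O6-O2 at the transition state of the hydrogen member, 1.86 Å, is longer than that bond at the transition state of the cyano member, 1.81 Å. For the proton on its way to the carbonyl oxygen, H6-O8 at the transition state of the cyano member, 1.60 Å, is longer than that bond at the transition state of the hydrogen member, 1.56 Å. In the hydrogen member's own sequence, at the transition state of the hydrogen member, O6-H6 is less advanced than O6-O2, and C3-O6 is further along than H6-O8 at the transition state of the hydrogen member. In the cyano member, at the transition state of the cyano member, O6-O2 is further along than O6-H6, and at the transition state of the cyano member, H6-O8 and O6-H6 are about equally far along.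

How evenly do the bonds change? Computed for both, the synchronicity at the transition state of the cyano member, 0.69, is smaller than that at the transition state of the hydrogen member, 0.78. As to position on the path, the transition state is early in both members. Beyond that, the two members are about the same in the O6-H6 distance and the mean share of their change in bond order that the several forming and breaking bonds have made, all at the transition state.

At the end of the step, the reaction energy in electronic energy between the separate, relaxed molecules of the two sides at ωB97M-V/def2-TZVP//B3LYP-D3(BJ)/def2-SVP in the gas phase for the cyano member, -44.3 kcal/mol, is higher than that for the hydrogen member, -47.8 kcal/mol.

And the C3-O6 distance at the transition state beside the barrier?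

In this pair the lower barrier in electronic energy above the separated molecules at ωB97M-V/def2-TZVP//B3LYP-D3(BJ)/def2-SVP in the gas phase goes with the shorter C3-O6 distance at the transition state.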